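Of the four carbons that react in the step as drawn, `COC(=O)[c:10]1[n:1][n:11][cH:7][n:5][n:8]1.CO[C:2]#[C:4]C>>COC(=O)[C@:10]12[N:1]=[N:11][C@H:7]([N:5]=[N:8]1)[C:4](C)=[C:2]2OC`, C10 carries a methyl ester group and C7 a hydrogen, while C2 carries a methoxy group through its oxygen and C4 a methyl group. The step drawn here, read from left to right, is a Diels-Alder reaction of an azine with an alkyne. The left side holds two molecules. The first, `COC(=O)[c:10]1[n:1][n:11][cH:7][n:5][n:8]1`, is a tetrazine: a six-membered ring of four nitrogen atoms and two carbon atoms, in which C10 and C7 stand opposite each other, with the nitrogen pair N1 and N11 on one side of the ring and the nitrogen pair N8 and N5 on the other. The second, `C[C:4]#[C:2]OC`, is an alkyne whose triple bond is C2-C4, and its two ends carry different groups. The right side holds one molecule, `COC(=O)[C@:10]12[N:1]=[N:11][C@H:7]([N:5]=[N:8]1)[C:4](C)=[C:2]2OC`, which contains every atom of both. Two bonds are new there: C10-C2 forms between the ester-bearing ring carbon and the methoxy-bearing alkyne carbon, and C7-C4 forms between the ring carbon with the hydrogen and the methyl-bearing alkyne carbon. C10 and C7 are the bridgeheads of a bicycle with three bridges of two atoms each. No bond between two atoms is gone; the differences are of bond order. C10-N1, C10-N8, N5-C7 and N11-C7 each drop to a single bond. N1-N11 and N8-N5, two of the bridges, each rise to a double bond. The third bridge is C2-C4, drawn triple on the left and double on the right. Both reaction energies are differences between the separate, relaxed molecules of the two sides, product side less reactant side; the level is B3LYP-D3(BJ)/def2-SVP in the gas phase, for geometries and harmonic frequencies too; in this class two molecules become one. This step's reaction energy: -46.5 kcal/mol in electronic energy, -43.6 kcal/mol with zero-point energy; the correction is +2.9 kcal/mol. Zero-point energy is what vibrations hold even at absolute zero, and the correction is its change from the reactant side to the product side; where two molecules join, part of their translation and rotation turns into new vibrations, which add to the product side's zero-point energy. Leaving the class aside and counting all 30,156 computed steps in which two molecules become one, none larger than 28 non-hydrogen atoms, the corrections centre on a median of +4.5 kcal/mol, with four in five between +3.4 kcal/mol and +5.6 kcal/mol; where no class is known, the rule by the count of molecules serves: add 4.5 kcal/mol to the electronic reaction energy and keep a margin of 1.1 kcal/mol. That margin comes from the classes counted, most of them cycloadditions, and holds less often outside them. Taken by itself, this class has 182 counted steps with a median correction of +3.5 kcal/mol, and +3.0 kcal/mol to +3.9 kcal/mol holds four in five; the step told here stands under that range. The reaction energy with zero-point energy of a further step of this class is estimated as its electronic reaction energy plus 3.5 kcal/mol, the margin being 0.5 kcal/mol, that range's farthest reach from its median, which covers at least four in five of the counted steps; both margins are on the correction between the two kinds of energy, neither on the level's own error. Here the rule by the count of molecules yields -42.0 kcal/mol and the calculation -43.6 kcal/mol: a gap of 1.6 kcal/mol, outside that rule's margin of 1.1 kcal/mol. Worked with the class's median, -46.5 kcal/mol plus 3.5 kcal/mol comes to -43.0 kcal/mol, which lies 0.6 kcal/mol from the computed -43.6 kcal/mol, outside the class's margin of 0.5 kcal/mol; of the two the class's rule lands nearer.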